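I start with what is drawn. One molecule is `C=CC[N:7]=[N+:2]=[N-:6]`, a chain of three nitrogens with an allyl group on N7. N2 is the middle nitrogen and carries the positive formal charge. N6 is the free end and carries the negative one. The other molecule is `FC(F)(F)[C:5]#[CH:4]`, an alkyne. C5 bears the trifluoromethyl group. C4 bears only a hydrogen.

Now I pair the ends. In the product `C=CC[n:7]1[n:2][n:6][c:5](C(F)(F)F)[cH:4]1`, N7 is joined to C4 and N6 is joined to C5. N7-C4 forms. N6-C5 forms. That puts N7, N2, N6, C5 and C4 into a ring, five atoms as drawn. The trifluoromethyl group stays on C5, next to N6. The allyl group stays on N7, next to the carbon that keeps its hydrogen. The alkene of the allyl group is drawn the same on both sides, and I leave it alone.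

The whole change is a single step with a single saddle point. That saddle point and the minima on both sides were optimised at B3LYP-D3(BJ)/def2-SVP in the gas phase. Every other level I look at is a single point on those structures.

What is open? How high is the barrier at the geometry's own level? What does each other level make of it? And which way, and by how much, does each one differ from the first?

I need a convention before any energy: barriers are counted from the separated molecules; unless something else is named they are given in electronic energy, in the gas phase, at B3LYP-D3(BJ)/def2-SVP.

The barriers come next, one level after another: the barrier in electronic energy above the separated molecules in the gas phase, always with the saddle point and the minima on both sides as optimised at B3LYP-D3(BJ)/def2-SVP, comes to 10.5 kcal/mol at B3LYP-D3(BJ)/def2-SVP, 10.1 kcal/mol at B3LYP-D3(BJ)/6-31G(d), 13.7 kcal/mol at PBE0-D3(BJ)/def2-TZVP and 18.4 kcal/mol at ωB97X-D/def2-TZVP.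

The reaction energies get their own look. At the geometry's own level I find a reaction energy in electronic energy between the separate, relaxed molecules of the two sides at B3LYP-D3(BJ)/def2-SVP in the gas phase that comes to -80.6 kcal/mol. With the other basis set there is a reaction energy in electronic energy between the separate, relaxed molecules of the two sides at B3LYP-D3(BJ)/6-31G(d)//B3LYP-D3(BJ)/def2-SVP in the gas phase that comes to -81.4 kcal/mol. Next in line stands a reaction energy in electronic energy between the separate, relaxed molecules of the two sides at PBE0-D3(BJ)/def2-TZVP//B3LYP-D3(BJ)/def2-SVP in the gas phase that comes to -83.7 kcal/mol. The fourth level yields a reaction energy in electronic energy between the separate, relaxed molecules of the two sides at ωB97X-D/def2-TZVP//B3LYP-D3(BJ)/def2-SVP in the gas phase that comes to -79.6 kcal/mol.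

Now the shifts of the barrier, in the same order. Set against B3LYP-D3(BJ)/def2-SVP, B3LYP-D3(BJ)/6-31G(d)//B3LYP-D3(BJ)/def2-SVP moves the barrier, counted from the separated molecules, by 0.4 kcal/mol, which counts as about the same, both in electronic energy in the gas phase. Set against B3LYP-D3(BJ)/def2-SVP, PBE0-D3(BJ)/def2-TZVP//B3LYP-D3(BJ)/def2-SVP raises the barrier, counted from the separated molecules, by 3.2 kcal/mol, both in electronic energy in the gas phase. Set against B3LYP-D3(BJ)/def2-SVP, ωB97X-D/def2-TZVP//B3LYP-D3(BJ)/def2-SVP raises the barrier, counted from the separated molecules, by 7.9 kcal/mol, both in electronic energy in the gas phase.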